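The bonds that have to be made and broken carry their atom labels in the step `C=[CH:8][NH:5][CH:7](O)[CH2:9]O>>C=[C-:8]/[NH+:5]=[CH:7]/O.O[CH3:9]`. By its class are meant the steps of two public data sets, computed anew, that share its pattern of bonds formed, broken and changed in order between the same elements.

What is the starting molecule? The single reactant, `C=[CH:8][NH:5][CH:7](O)[CH2:9]O`, is an open chain with no ring. N5 bears one hydrogen and links two carbons, C8 and C7. C8 is the inner carbon of a vinyl group: it holds a double bond to the unlabelled methylene end, and it bears the hydrogen H8. C7 bears a hydroxyl group and one hydrogen, and it is joined to C9. C9 is a methylene carbon with a hydroxyl group of its own.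

Which bonds change? Two bonds break and one forms. C8-H8 breaks, and C7-C9 breaks, which divides the chain between the two carbons that bear hydroxyl groups. C9-H8 forms, and this places H8 on C9. In the reactant, N5 and C7 lie between C8 and C9, so the hydrogen passes between two carbons that share no bond. C7-N5 rises to a double bond.

What stays in place? Both hydroxyl groups remain on their carbons, and the hydrogen on N5 remains there. The double bond at the vinyl end is drawn unchanged on both sides of the step.

What is new in the products? One molecule has become two. `[CH3:9]O` is methanol, in which C9 is now a methyl carbon. `C=[C-:8]/[NH+:5]=[CH:7]/O` is drawn with a formal positive charge on N5 and a formal negative charge on C8, which now bears no hydrogen.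

Counted from the minimum at the reactant end of the path: electronic energies, gas phase, geometries from B3LYP-D3(BJ)/def2-SVP throughout. From B3LYP/def2-SVP to B3LYP-D3(BJ)/def2-SVP this step's barrier goes from 86.7 kcal/mol to 85.8 kcal/mol: by -0.9 kcal/mol. In its class, 48 steps computed alike, the same change comes to -0.2 kcal/mol in the median and to between -0.7 kcal/mol and +0.2 kcal/mol in eight of ten: this step lies under the lower end of that span. Between B3LYP/def2-SVP and B3LYP-D3(BJ)/def2-SVP the class's median move is small, -0.2 kcal/mol: on a next step of this class computed alike it is the allowance that counts: 0.5 kcal/mol around the barrier at B3LYP/def2-SVP with the median added, as in eight of ten or more of these steps. For this step the sum did not come within the allowance: 86.5 kcal/mol, 0.7 kcal/mol from its barrier at B3LYP-D3(BJ)/def2-SVP; taken as it is, the barrier at B3LYP/def2-SVP misses that at B3LYP-D3(BJ)/def2-SVP by 0.9 kcal/mol; this step is one of the 48 steps counted.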